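The forecaster thought first of the separated charges in the substrate, and it reasoned that the gas phase would stabilize them very poorly. The reaction as drawn is `CCCCC#C[C@@H](O)[C@@]12C[C@@H]3[C@H](C)CC[C@H]3[C@@]3(C=O)C[C@@H]1C=C(C(C)C)[C@@]23[C@@](OCC(F)(F)F)([O-:10])[NH2+:6]CCC.[c:7]1(=[O:2])cccc[nH:4]1>>C1[C@H]2[C@@]3([C@@]4([C@@]([OH:10])([NH:6]CCC)OCC(F)(F)F)C(C(C)C)=C[C@H]([C@]4(C[C@@H]2[C@@H](C1)C)[C@H](O)C#CCCCC)C3)C=O.[OH:2][c:7]1[n:4]cccc1`.

On the left, one carbon of the substrate bears O10 with a negative charge and N6 with a positive charge, and N6 carries H6. The pyridone, a ring of six atoms, carries H4 on N4 and has O2 on C7. On the right, O10 carries the former H4 and O2 carries the former H6, and the formal charges are gone. In the product N4 bears no hydrogen and O2 sits as a hydroxyl group on C7. Two bonds form, O10-H4 and H6-O2, and two break, N6-H6 and N4-H4. As drawn, the step is a proton relay through 2-pyridone that turns a zwitterionic tetrahedral adduct into the neutral form.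

The alkoxide oxygen should be a strong base and the ammonium nitrogen a strong acid. The forecaster argued that removing the charge separation would give a large driving force, even with hydroxypyridine on the other side, which it mistook for the less favourable tautomer; in the gas phase, free hydroxypyridine is slightly more stable than the pyridone. The forecaster judged the climb easy because it assumed both hydrogens were held in strong contacts in the reactants. It expected little heavy-atom motion. The forecaster reasoned that O10 would pull H4 first because it judged O10 the most basic site. It expected a clearly stretched N4-H4 bond at the saddle point. It pictured O2 becoming basic as the pyridone took on anionic character, and it expected H6-O2 to remain a long contact at the saddle point.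

Now the calculation. The origin of both energies and geometries is the neural network potential OrbMol v2. The scale is gas-phase free energy (Grimme's treatment of low modes, at 298 K and 1 atm), from the starting minimum; at the reactant end the molecules lie together as one complex. The step has a barrier of 4.1 kcal/mol; the blind forecast of 3.0 kcal/mol for the barrier ended up 1.1 kcal/mol too low. The barrier counts from a single arrangement and conformer of the partners, and a lower one may exist.

Around N6 the computed structures show an N6-H6 distance of 1.04 Å at the reactant end of the path and N6-H6 at 1.15 Å in the transition state. At O10 they have O10-H4 measuring 1.09 Å at the saddle and O10-H4 at 0.99 Å at the end of the path. The Wiberg bond orders stem from GFN2-xTB. The same two bonds show an N6-H6 bond order of 0.62 in the transition state and an O10-H4 bond order of 0.58. The ring carbon C7 has an O2-C7 bond order of 1.33.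

On the pyridone, the computation yields N4-H4 of length 1.04 Å at the path's start. This bond has an N4-H4 bond order of 0.27 in the transition structure. The geometry has N4-H4 of length 1.43 Å in the transition structure, and the forecast of 1.20 Å for N4-H4 ended up 0.23 Å too short.

On the oxygen of the pyridone, the optimised structures have H6-O2 of length 1.00 Å at the product end. This bond has an H6-O2 bond order of 0.26 at the saddle point. The geometry has H6-O2 at 1.40 Å at the saddle point, and the guess of 1.50 Å for H6-O2 came out 0.10 Å too long. The potential aims to copy ωB97M-V in def2-TZVPD. A shift fitted to DFT on similar steps lowered the energy of the saddle point by three tenths of a kcal/mol. Not drawn is a hydrogen bond at all three points, from a hydroxyl hydrogen of the substrate to O10.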